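I start with what is drawn. The dimethoxymethyl member is `CC[C:1]#[N+:6][CH2-:8].COC(OC)[C:7]#[C:4]C>>CC[C:1]1=[N:6][CH2:8][C:7](C(OC)OC)=[C:4]1C`. The pentafluorophenyl member is `CC[C:1]#[N+:6][CH2-:8].C[C:4]#[C:7]c1c(F)c(F)c(F)c(F)c1F>>CC[C:1]1=[N:6][CH2:8][C:7](c2c(F)c(F)c(F)c(F)c2F)=[C:4]1C`. The same partner stands on the left in both. It has an ethyl group on C1, a positive nitrogen N6 and a negative methylene end C8. The alkyne has a methyl group on C4 in both cases. Two bonds form: C1-C4 and C8-C7. The product is a five-membered ring. Now I fix the one change. It sits on C7, an atom of a forming bond: a dimethoxymethyl group in one alkyne, a pentafluorophenyl group in the other.

What would one expect from that? The forecaster reasoned that the dimethoxymethyl group would withdraw electrons weakly through its saturated carbon. It reasoned that this group could not conjugate with the triple bond. The forecaster expected the pentafluorophenyl ring to conjugate with the triple bond and to lower the alkyne's empty orbital. It reasoned that the ring would sit on the carbon that receives the nucleophilic end of the dipole, probably mistaking C8 for that end, which in a simple nitrile ylide is usually the nitrile carbon, here C1. The forecaster concluded that the pentafluorophenyl member would have the lower barrier. It guessed a size for the gap as well.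

Energies are given in electronic energy at ωB97M-V/def2-TZVP//B3LYP-D3(BJ)/def2-SVP in the gas phase, unless something else is named, and a barrier is counted from the complex of the two partners. On the ordering of the two members, the blind forecast that the pentafluorophenyl member would have the lower barrier holds: the barrier in electronic energy above the complex of the two partners at ωB97M-V/def2-TZVP//B3LYP-D3(BJ)/def2-SVP in the gas phase for the dimethoxymethyl member, 12.7 kcal/mol, is higher than that for the pentafluorophenyl member, 11.1 kcal/mol. The blind forecast of 3.0 kcal/mol for the gap by which the pentafluorophenyl member would lie below the other, both barriers taken in electronic energy above the complex of the two partners at ωB97M-V/def2-TZVP//B3LYP-D3(BJ)/def2-SVP in the gas phase, came out 1.4 kcal/mol too large, which counts as a hit. In the calculation itself, the barrier in electronic energy above the complex of the two partners at ωB97M-V/def2-TZVP//B3LYP-D3(BJ)/def2-SVP in the gas phase of the dimethoxymethyl member lies 1.6 kcal/mol above that of the pentafluorophenyl member.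

Now I look at each transition state. The charges are IAO charges and the bond orders are of Wiberg's kind, in the IAO basis, at B3LYP-D3(BJ)/def2-SVP. The group stands on C7. The bond I ask about now is C8-C7, and its partner is C1-C4. C8-C7 and C1-C4 are about equally far along at the transition state of the dimethoxymethyl member. The two members are about the same in the share of its change in bond order that C1-C4 has made, the share of its change in bond order that C8-C7 has made, the charge on C8 and the charge on C4, all at the transition state.

Next I go to the carbon that carries the group. On C7 I read -0.13 e on C7 at the transition state of the dimethoxymethyl member beside -0.11 e on C7 at the transition state of the pentafluorophenyl member. I commit to C1 now, the carbon that bonds to C4. There, the charge on C1 at the transition state of the dimethoxymethyl member, 0.02 e, is more negative than that at the transition state of the pentafluorophenyl member, 0.05 e. Where on the path do these saddle points stand? The transition state is early in both members. Where does the step end? The reaction energy in electronic energy between the minima at the two ends of the path at ωB97M-V/def2-TZVP//B3LYP-D3(BJ)/def2-SVP in the gas phase for the pentafluorophenyl member, -92.4 kcal/mol, and that for the dimethoxymethyl member, -92.2 kcal/mol, are about the same.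

I take one more pair of barriers. The calculation also has a barrier of 12.5 kcal/mol in electronic energy above the complex of the two partners at B3LYP-D3(BJ)/def2-SVP in the gas phase for the dimethoxymethyl member. Beside it stands a barrier of 9.2 kcal/mol in electronic energy above the complex of the two partners at B3LYP-D3(BJ)/def2-SVP in the gas phase for the pentafluorophenyl member.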